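I start with what is drawn. The dipole is `[O-:9][N+:2]#[C:5]C(F)(F)F`, and it is the same in both reactions. It carries the trifluoromethyl group on C5. One alkyne is `C#CB(OC)OC`, the other is `C#CCOC`. The full reaction for the first of them reads `FC(F)(F)[C:5]#[N+:2][O-:9].COB(OC)[C:8]#[CH:3]>>COB(OC)[c:8]1[c:5](C(F)(F)F)[n:2][o:9][cH:3]1`. I see two bonds forming, C5-C8 and O9-C3. The product has a ring of five atoms. C8-C3 starts as a triple bond, and so does C5-N2.

Now the one change. It sits on C8, an atom that gains a bond. In one member boron is bonded directly to C8, and that boron holds two methoxy groups. In the other member a methylene carbon is bonded to C8, and an ether oxygen hangs on that carbon. C3 carries only its hydrogen in both members.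

What would the structures lead one to expect? The forecaster reasoned that O9 attacking C3 would leave negative character building on C8. A methoxymethyl group should have no low-lying orbital to hold that charge. The forecaster pictured the empty p orbital on boron stabilizing it. The forecaster expected the dimethoxyboryl member to have the lower barrier by a clear margin.

Unless the sentence names something else, read every energy as electronic energy at ωB97M-V/def2-TZVP on geometries from B3LYP-D3(BJ)/def2-SVP in the gas phase and every barrier as measured from the separated molecules. On the order of the two members, the blind forecast that the dimethoxyboryl member would have the lower barrier holds: the barrier in electronic energy above the separated molecules at ωB97M-V/def2-TZVP//B3LYP-D3(BJ)/def2-SVP in the gas phase for the methoxymethyl member, 12.7 kcal/mol, is higher than that for the dimethoxyboryl member, 10.3 kcal/mol. The blind forecast of 4.0 kcal/mol for the gap by which the dimethoxyboryl member would lie below the other, both barriers taken in electronic energy above the separated molecules at ωB97M-V/def2-TZVP//B3LYP-D3(BJ)/def2-SVP in the gas phase, came out 1.6 kcal/mol too large, which counts as a hit. Stepping from one member to the other, the barrier in electronic energy above the separated molecules at ωB97M-V/def2-TZVP//B3LYP-D3(BJ)/def2-SVP in the gas phase of the methoxymethyl member lies 2.4 kcal/mol above that of the dimethoxyboryl member.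

I go on to each transition state. Bond orders are Wiberg bond orders in the IAO basis and charges are IAO charges, at B3LYP-D3(BJ)/def2-SVP. I take the bond at the changed carbon, C5-C8, and its partner O9-C3 in one look: the two members are about the same in the share of its change in bond order that C5-C8 has made, the share of its change in bond order that O9-C3 has made, the charge on C5 and the charge on O9, all at the transition state. Within one member I can say this: at the transition state of the methoxymethyl member, C5-C8 and O9-C3 are about equally far along. On the position along the path, the transition state is early in both members.

What differs sits on the two alkyne carbons. I begin at C8, the carbon that bears the group: the charge on C8 at the transition state of the methoxymethyl member, -0.07 e, is more positive than that at the transition state of the dimethoxyboryl member, -0.17 e. Then I move to its neighbour, and at C3 the charge on C3 at the transition state of the methoxymethyl member, -0.18 e, is more negative than that at the transition state of the dimethoxyboryl member, -0.14 e.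

Where does each step end? The reaction energy in electronic energy between the separate, relaxed molecules of the two sides at ωB97M-V/def2-TZVP//B3LYP-D3(BJ)/def2-SVP in the gas phase for the dimethoxyboryl member, -87.2 kcal/mol, is higher than that for the methoxymethyl member, -91.3 kcal/mol.

One pair of barriers remains for me to read: the barrier in electronic energy above the separated molecules at B3LYP-D3(BJ)/def2-SVP in the gas phase for the dimethoxyboryl member, 5.3 kcal/mol, is lower than that for the methoxymethyl member, 7.7 kcal/mol.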